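Student: Which bonds have to be made and broken when `C/[N:2]=[C:3](\c1cccc(C#N)c1)[O:5][C:4](C)=O>>C[N:2]([C:3](c1cccc(C#N)c1)=[O:5])[C:4](C)=O` is read from left to right?

Tutor: The bond to be made is N2-C4, and the bond to be broken is O5-C4. As drawn, from left to right, this step is a Mumm rearrangement. Let us take the reactant atom by atom. Its reacting atoms form a chain of four: N2, C3, O5 and C4. N2 carries a methyl group and is joined to C3 by a double bond. C3 also carries a benzene ring, and a cyano group stands on that ring meta to C3. O5 is the bridge between C3 and C4, with a single bond to each. C4 is the carbon of an acetyl group, and it bears a methyl group and a doubly bonded oxygen of its own.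

Now read across to the product. C4 passes from O5 to N2, two atoms that are both bonded to C3. C3-O5 rises to a double bond, and C3-N2 drops to a single bond. N2 has three carbon neighbours in the product: its methyl group, C3 and C4. C3 and C4 are each a carbonyl carbon bonded to N2, so the product is an imide. No atom carries a formal charge on either side of the arrow.

The level is B3LYP-D3(BJ)/def2-SVP throughout, and the kind of energy is electronic; a barrier is counted from the reactant at its lowest located minimum; no structure was relaxed in a solvent model: each such model acts on the gas-phase geometries as they are. From a conductor-like polarizable continuum model of acetonitrile to the SMD (solvation model based on density) continuum model of acetonitrile this step's barrier goes from 17.7 kcal/mol to 17.1 kcal/mol, a shift of -0.6 kcal/mol with the change of model. Among the steps counted for the class, 155 in all, a median shift of -0.5 kcal/mol is found, and a span of -0.8 kcal/mol to -0.3 kcal/mol for eight of ten; this step belongs to those counted and lies within that span. Turning to a further step of this class, the barrier in the conductor-like model of acetonitrile less 0.5 kcal/mol serves as the estimate of the one in the SMD model of acetonitrile, plus or minus 0.3 kcal/mol, the farthest that the span runs from its median; the margin is on the shift alone, not on how true either model is; with 0.3 kcal/mol of margin on 0.5 kcal/mol, eight cases of ten share the sign of the shift, while its size runs from -0.8 kcal/mol to -0.3 kcal/mol. Carried out on this step, the rule gives 17.7 kcal/mol less 0.5 kcal/mol, that is 17.2 kcal/mol, while the SMD model of acetonitrile gives 17.1 kcal/mol, so that 0.1 kcal/mol lies between the two, inside the margin; with nothing taken off the gap would be 0.6 kcal/mol.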